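How high is the barrier of this step, and how far does that number differ from one level of theory to the next?

In `COC(OC)[C@@H:4]1[O:9][C:1](=O)[C:5]1(C)C>>COC(OC)[CH:4]=[O:9].C[C:5](C)=[C:1]=O`, C5-C4 and O9-C1 have to break, while C5-C1 rises to a double bond and C4-O9 rises to a double bond. As drawn, from left to right, this step is a [2+2] cycloreversion of a beta-lactone to a ketene and a carbonyl compound. The reactant holds a ring of four atoms, C4, O9, C1 and C5, with the dimethoxymethyl group on C4 and two methyl groups on C5. C4 and O9 leave in the aldehyde `COC(C=O)OC`, and C5 and C1 leave in the ketene `CC(C)=C=O`.

The saddle point and the minima on both sides were optimised at B3LYP-D3(BJ)/def2-SVP, and every other level here is a single point on those geometries. What barrier does each level give for this one saddle point, and how large is each shift against the level of the geometry?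

Energies are given in electronic energy at B3LYP-D3(BJ)/def2-SVP in the gas phase, unless something else is named, and a barrier is counted from the reactant at its lowest located minimum. The optimised saddle point has a barrier in electronic energy above the reactant at its lowest located minimum at B3LYP-D3(BJ)/def2-SVP in the gas phase that comes to 57.3 kcal/mol. A first single point gives a barrier in electronic energy above the reactant at its lowest located minimum at B3LYP/def2-SVP//B3LYP-D3(BJ)/def2-SVP in the gas phase that comes to 58.3 kcal/mol. A second one gives a barrier in electronic energy above the reactant at its lowest located minimum at M06-2X/6-31G(d)//B3LYP-D3(BJ)/def2-SVP in the gas phase that comes to 63.1 kcal/mol. The two remaining single points share a functional and differ in basis set. One of them gives a barrier in electronic energy above the reactant at its lowest located minimum at PBE0-D3(BJ)/def2-SVP//B3LYP-D3(BJ)/def2-SVP in the gas phase that comes to 63.3 kcal/mol. The other gives a barrier in electronic energy above the reactant at its lowest located minimum at PBE0-D3(BJ)/def2-TZVP//B3LYP-D3(BJ)/def2-SVP in the gas phase that comes to 60.5 kcal/mol.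

What does the step cost as a whole, once the two products stand apart? The optimised minima carry a reaction energy of 39.1 kcal/mol in electronic energy between the separate, relaxed molecules of the two sides at B3LYP-D3(BJ)/def2-SVP in the gas phase. The first single point assigns them a reaction energy of 32.3 kcal/mol in electronic energy between the separate, relaxed molecules of the two sides at B3LYP/def2-SVP//B3LYP-D3(BJ)/def2-SVP in the gas phase, and the second a reaction energy of 43.6 kcal/mol in electronic energy between the separate, relaxed molecules of the two sides at M06-2X/6-31G(d)//B3LYP-D3(BJ)/def2-SVP in the gas phase. The remaining pair gives a reaction energy of 47.1 kcal/mol in electronic energy between the separate, relaxed molecules of the two sides at PBE0-D3(BJ)/def2-SVP//B3LYP-D3(BJ)/def2-SVP in the gas phase and a reaction energy of 41.4 kcal/mol in electronic energy between the separate, relaxed molecules of the two sides at PBE0-D3(BJ)/def2-TZVP//B3LYP-D3(BJ)/def2-SVP in the gas phase.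

Now the shifts, taken in the same order. For the first single point, in electronic energy in the gas phase, the change from B3LYP-D3(BJ)/def2-SVP to B3LYP/def2-SVP//B3LYP-D3(BJ)/def2-SVP moves the barrier, counted from the reactant at its lowest located minimum, by 1.0 kcal/mol, which counts as about the same. For the second, in electronic energy in the gas phase, the change from B3LYP-D3(BJ)/def2-SVP to M06-2X/6-31G(d)//B3LYP-D3(BJ)/def2-SVP raises the barrier, counted from the reactant at its lowest located minimum, by 5.8 kcal/mol. The third comes next: in electronic energy in the gas phase, the change from B3LYP-D3(BJ)/def2-SVP to PBE0-D3(BJ)/def2-SVP//B3LYP-D3(BJ)/def2-SVP raises the barrier, counted from the reactant at its lowest located minimum, by 6.0 kcal/mol. Finally, for the fourth, in electronic energy in the gas phase, the change from B3LYP-D3(BJ)/def2-SVP to PBE0-D3(BJ)/def2-TZVP//B3LYP-D3(BJ)/def2-SVP raises the barrier, counted from the reactant at its lowest located minimum, by 3.2 kcal/mol.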